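`C[S:4]Cc1ccoc1.C1CC1[CH2:5][Br:9]`

The sulfur atom S4 carries a methyl group and a methylene group that links it to a furan ring. The carbon C5 is a methylene carbon that bears the bromine atom Br9 and a cyclopropyl ring. Drawn as a whole, the step is `C[S:4]Cc1ccoc1.C1CC1[CH2:5][Br:9]>>C[S@@+:4](Cc1ccoc1)[CH2:5]C1CC1.[Br-:9]`. The step drawn here, read from left to right, is a bimolecular alkylation of a sulfide by an alkyl halide to a sulfonium salt. Two bonds change: S4-C5 forms and C5-Br9 breaks. In the drawn products S4 bears three carbon groups and a formal positive charge, and Br9 stands alone as an anion.

From these structures the forecaster reasoned that S4 should behave as an ordinary, fairly good nucleophile. It reasoned that the furan ring would neither donate strongly nor withdraw strongly. The forecaster expected S4 to attack C5 from the side opposite Br9. The forecaster judged that the cyclopropyl ring would do little to impede that attack. The forecaster expected the same ring to lower the barrier slightly. It reasoned that the barrier above the complex of the partners should be like that of sulfide attack on alkyl bromides of this type. The forecaster reasoned that S4 would have to bond partly to C5 before Br9 had departed appreciably, so S4-C5 should change before C5-Br9. The forecaster reasoned that the medium should stabilise the emerging ions and keep the transition state reasonably synchronous. Bond making and bond breaking should be comparably advanced, so the forecaster judged the transition state to be central. The path should pass through one transition state in a single stage.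

For what comes next, the level is B3LYP-D3(BJ)/ma-def2-SVP (with p functions on hydrogen) in a conductor-like polarizable continuum model of acetonitrile and the energies are given in electronic energy, unless something else is named; a barrier is counted from the complex of the two partners; the geometries were optimised in that medium too. By bond order is meant the Wiberg bond order in the IAO basis, by charge the IAO charge.

Take the atoms S4, C5 and Br9: 4% into the stretch of the path in which the bonds change, the electronic energy at B3LYP-D3(BJ)/ma-def2-SVP (with p functions on hydrogen) in a conductor-like polarizable continuum model of acetonitrile stands at 4.8 kcal/mol above the complex of the two partners; S4-C5 is 3.18 Å long (bond order 0.03), C5-Br9 is 2.16 Å long (0.83). Where does the transition state lie? The transition state lies at 49% of the stretch of the path in which the bonds change. How high does it stand? The climb comes out as a 19.9 kcal/mol barrier in electronic energy above the complex of the two partners at ωB97M-V/def2-TZVP//B3LYP-D3(BJ)/ma-def2-SVP (with p functions on hydrogen) in a conductor-like polarizable continuum model of acetonitrile. Beside it stands a 13.1 kcal/mol barrier in electronic energy above the complex of the two partners at B3LYP-D3(BJ)/ma-def2-SVP (with p functions on hydrogen) in a conductor-like polarizable continuum model of acetonitrile. The blind forecast of 22.0 kcal/mol for the barrier in electronic energy above the complex of the two partners at B3LYP-D3(BJ)/ma-def2-SVP (with p functions on hydrogen) in a conductor-like polarizable continuum model of acetonitrile lies 8.9 kcal/mol over the calculated value. The blind forecast that the transition state would be central holds: judged by how far the bond changes have come at the transition state, 47% on average (under 40% early, over 60% late), the transition state is central; the per cent of the stretch says where it lies on the way, which is another measure. Concerning the sequence, the blind forecast that S4-C5 would change before C5-Br9 along the path stays open: the calculation does not settle it. The forecast that the path would run in one stage holds: the path has a single stage.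

Then the atoms S4 and Br9 are the ones to look at: 99% into the stretch of the path in which the bonds change, the electronic energy at B3LYP-D3(BJ)/ma-def2-SVP (with p functions on hydrogen) in a conductor-like polarizable continuum model of acetonitrile stands at 0.1 kcal/mol below the complex of the two partners; S4-C5 is 1.99 Å long (bond order 0.86), C5-Br9 is 3.22 Å long (0.03). At 99% of that stretch the path is not yet at its end: the energy there lies 9.6 kcal/mol above the minimum at the product end of the path. The calculation gives a reaction energy of -9.7 kcal/mol in electronic energy between the minima at the two ends of the path at B3LYP-D3(BJ)/ma-def2-SVP (with p functions on hydrogen) in a conductor-like polarizable continuum model of acetonitrile.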